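I start with the frontier orbitals of the two molecules, and partner A is `O=[C:1]=[C:3](F)F`, which bears C1 and C3, and partner B is `[CH:6]#[C:8]COC(C)C`, which bears C6 and C8. For partner A, the calculation places the HOMO of partner A at -6.6 eV at B3LYP-D3(BJ)/def2-SVP and the LUMO of partner A at -2.8 eV at B3LYP-D3(BJ)/def2-SVP. Partner B has the HOMO of partner B at -7.2 eV at B3LYP-D3(BJ)/def2-SVP and the LUMO of partner B at 0.6 eV at B3LYP-D3(BJ)/def2-SVP. Which filled orbital sits closer to which empty one? The gap from the HOMO of partner B to the LUMO of partner A at B3LYP-D3(BJ)/def2-SVP, 4.5 eV, is smaller than the gap from the HOMO of partner A to the LUMO of partner B at B3LYP-D3(BJ)/def2-SVP, 7.2 eV.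

The reaction I am looking at is `O=[C:1]=[C:3](F)F.CC(C)OC[C:8]#[CH:6]>>CC(C)OC[C:8]1=[CH:6][C:1](=O)[C:3]1(F)F`. As drawn, from left to right, this step is a [2+2] cycloaddition of a ketene with an alkyne to a cyclobutenone.

Now the drawing. In partner A, C1 carries the oxygen and C3 carries both fluorines. In partner B, C6 is the end carbon with its hydrogen, and C8 carries the methylene group that leads to the isopropyl ether. Two bonds form, C3-C8 and C1-C6. C3-C1 drops to a single bond, and C6-C8 drops from a triple to a double bond. The product holds a four-membered ring. Do the two new bonds grow at the same pace? Which partner hands over electrons, and what does it cost to bend each one into shape?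

The optimised structure has C3-C8 at 2.82 Å and C1-C6 at 1.96 Å at the transition state. Charges are IAO charges and bond orders are Wiberg bond orders in the IAO basis, at B3LYP-D3(BJ)/def2-SVP. How far has each new bond come? C1-C6 has covered 34% of the way to its product bond order at the transition state, and C3-C8 has covered 7% of the way to its product bond order. As for the sequence, along the path C1-C6 changes before C3-C8. The path runs in two stages through a single transition state, with no minimum between them. Where on the path does the saddle point lie? The transition state is early.

Next, the electrons. Partner B has given up 0.23 e of charge at the transition state, and partner A has taken up 0.23 e of charge at the transition state.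

Then the cost of bending. Energies are given in electronic energy at ωB97M-V/def2-TZVP//B3LYP-D3(BJ)/def2-SVP in the gas phase and a barrier is counted from the complex of the two partners, unless something else is named. The electronic distortion energy of partner A at B3LYP-D3(BJ)/def2-SVP in the gas phase, 13.8 kcal/mol, is larger than that of partner B, 2.9 kcal/mol. Set against that stands an electronic interaction energy of -16.6 kcal/mol between the two distorted partners at the transition state at B3LYP-D3(BJ)/def2-SVP in the gas phase.

How high is the climb? The calculation gives a barrier of 9.5 kcal/mol above the complex of the two partners, in electronic energy at ωB97M-V/def2-TZVP//B3LYP-D3(BJ)/def2-SVP in the gas phase. And where does the step end? It ends with a -69.6 kcal/mol reaction energy between the minima at the two ends of the path, in electronic energy at ωB97M-V/def2-TZVP//B3LYP-D3(BJ)/def2-SVP in the gas phase.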